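The ring of atoms in which the bonds change has five members at the saddle point, and the reaction as drawn names them: `C=C/[CH:7]=[N+:3](/C)[CH2-:8].C[C:6]#[CH:2]>>C=C[C@@H:7]1[N:3](C)[CH2:8][CH:2]=[C:6]1C`.

The step drawn here, read from left to right, is a 1,3-dipolar cycloaddition of an azomethine ylide to an alkyne.

Which atoms make up that ring? Going round it, they are C7, N3, C8, C2 and C6, and C6 closes the circuit back to C7. Three of them, C7, N3 and C8, come from the azomethine ylide `C=C/C=[N+](\[CH2-])C`. The other two, C2 and C6, come from the alkyne `C#CC`, which is propyne.

What does each partner offer as drawn? In the ylide, C7 and N3 are joined by a double bond, and N3 bears the formal positive charge. C8 is joined to N3 by a single bond and bears the formal negative charge. In the alkyne, C6 and C2 are joined by a triple bond.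

Which bonds change? Two new bonds form, both between the partners. C7-C6 forms and joins the ylide's C7 to the alkyne carbon that bears the methyl group. C8-C2 forms and joins the methylene end of the ylide to the alkyne carbon that bears the hydrogen. C7-N3 drops to a single bond, and C6-C2 drops to a double bond. N3-C8 is drawn single on both sides of the arrow. No bond breaks in the drawing.

What stands at the end of the arrow? The product `C=C[C@H:7]1[C:6](C)=[CH:2][CH2:8][N:3]1C` is neutral as drawn, both formal charges being gone. Its ring has five atoms: N3, C7, C6, C2 and C8. The ring's double bond lies between C6 and C2, and N3 is its one nitrogen atom. C7 is a stereocentre, drawn with one configuration, and its four neighbours are a hydrogen, the vinyl carbon, N3 and C6.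

Which groups sit on the reacting atoms? C7 bears a vinyl group and one hydrogen, and the vinyl group stands directly next to the double bond to N3. N3 bears a methyl group. C8 is an unsubstituted methylene end with two hydrogens. C6 bears a methyl group, and C2 bears one hydrogen. In the product, the vinyl-bearing C7 and the methyl-bearing C6 are bonded neighbours, and the unsubstituted C8 is bonded to the hydrogen-bearing C2.

Counted from the complex of the two partners, the energies are electronic, at B3LYP-D3(BJ)/def2-SVP in the gas phase; how far a bond has come is measured by the share made of its change in Wiberg bond order from end to end of the path. The step has a barrier of 6.0 kcal/mol and a reaction energy of -70.4 kcal/mol. At the saddle point C7-C6 measures 2.67 Å (bond order 0.16) and C8-C2 measures 2.29 Å (bond order 0.29).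

At the saddle point the two forming bonds have come 21% of their way on the mean; its class, 123 steps computed alike, has a median of 21%, with eight of ten from 15% to 23%: this step lies inside that span. Of these steps the half with a reaction energy of -67.2 kcal/mol or under has its saddle points at a median of 19%, the other half at 22%: in this class the bonds have come less far at the saddle points of the more downhill steps; this step is of the more downhill half. The 87 classes computed alike, cut in three by their median reaction energies: in the most downhill third (-107.9 kcal/mol to -31.5 kcal/mol) the classes' saddle points lie at a median of 27%, in the middle third at 39%, in the third at the uphill end (-9.5 kcal/mol to +39.7 kcal/mol) at 51%; this step's class, at -67.2 kcal/mol, is of the first third; for related steps textbooks know this direction, the more downhill the earlier the saddle point, as the Hammond postulate.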